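The step is drawn as `C[O:8][C:1][CH2:4]c1cccc(C#N)c1>>C[O:8]/[CH:1]=[CH:4]/c1cccc(C#N)c1`. On the left, C1 is bonded to two atoms only, O8 of the methoxy group and C4. Its neighbour C4 carries two hydrogens, H4 among them, and an aromatic ring with a cyano group in the meta position. On the right, the former H4 sits on C1, while the methoxy group and the ring stay where they were. Reading the two sides against each other, the H4-C4 bond breaks, the H4-C1 bond forms, and C4-C1 rises to a double bond. As drawn, from left to right, this step is a 1,2-shift of hydrogen in a singlet carbene.

This one saddle point separates the two structures, yet its barrier can be quoted as several numbers. How high does it stand in bare electronic energy? Where does it stand once vibrations and temperature enter? From which minimum is the count made?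

For the discussion that follows, the level is ωB97M-V/def2-TZVP//B3LYP-D3(BJ)/def2-SVP in the gas phase, the energies are given in electronic energy and a barrier is counted from the reactant at its lowest located minimum, unless something else is named. The bare electronic energy is where the series begins, and the calculation gives a barrier of 21.0 kcal/mol at ωB97M-V/def2-TZVP//B3LYP-D3(BJ)/def2-SVP in the gas phase, in electronic energy, above the reactant at its lowest located minimum. The zero-point term comes in next, giving a barrier of 19.1 kcal/mol at ωB97M-V/def2-TZVP//B3LYP-D3(BJ)/def2-SVP in the gas phase, in electronic energy with zero-point energy, above the reactant at its lowest located minimum. Thermal terms follow, and the series continues with a barrier of 18.8 kcal/mol at ωB97M-V/def2-TZVP//B3LYP-D3(BJ)/def2-SVP in the gas phase, in enthalpy, above the reactant at its lowest located minimum. Entropy then enters the count, which brings us to a barrier of 19.9 kcal/mol at ωB97M-V/def2-TZVP//B3LYP-D3(BJ)/def2-SVP in the gas phase, in free energy (harmonic, 1 atm), above the reactant at its lowest located minimum.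

The harmonic picture is not the only treatment of the soft vibrations. In the treatment of low modes after Grimme, the entropy of each vibration lies between that of a harmonic oscillator and that of a free rotor, the softer vibrations lying closer to the rotor, while zero-point energy and enthalpy stay harmonic. That treatment leads to a barrier of 19.5 kcal/mol at ωB97M-V/def2-TZVP//B3LYP-D3(BJ)/def2-SVP in the gas phase, in free energy (low modes after Grimme, 1 atm), above the reactant at its lowest located minimum.

The standard state is the remaining item of the series. The harmonic treatment then comes to a barrier of 19.9 kcal/mol at ωB97M-V/def2-TZVP//B3LYP-D3(BJ)/def2-SVP in the gas phase, in free energy (harmonic, 1 M), above the reactant at its lowest located minimum. The treatment of low modes comes to a barrier of 19.5 kcal/mol at ωB97M-V/def2-TZVP//B3LYP-D3(BJ)/def2-SVP in the gas phase, in free energy (low modes after Grimme, 1 M), above the reactant at its lowest located minimum.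

What of the starting point? Only one molecule is involved here, so no separated partners enter the count. The minimum at the reactant end of the path is a starting point of its own, and the count from there stands at a barrier of 21.0 kcal/mol at ωB97M-V/def2-TZVP//B3LYP-D3(BJ)/def2-SVP in the gas phase, in electronic energy, above the minimum at the reactant end of the path.

The path ends at `CO/C=C/c1cccc(C#N)c1`. The step has a reaction energy of -49.6 kcal/mol at ωB97M-V/def2-TZVP//B3LYP-D3(BJ)/def2-SVP in the gas phase, in electronic energy, between the minima at the two ends of the path. The calculation also finds a reaction energy of -55.1 kcal/mol at B3LYP-D3(BJ)/def2-SVP in the gas phase, in electronic energy, between the minima at the two ends of the path.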